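Take the groups on the reacting atoms straight from the drawing of `[H]/N=[CH:3]/[N:7](C)/[C:1](N)=[N:6]/[H]>>[H]/N=[CH:3]/[NH:6]/[C:1](N)=[N:7]/C`. Sorted by what happens to the bonds, this step stands with steps that start from one molecule, from a public data set, recomputed at one level, in which likewise a carbon-nitrogen bond forms, a carbon-nitrogen bond breaks, a carbon-nitrogen single bond becomes a double bond and a carbon-nitrogen double bond becomes a single bond. In the steps of one class the same bonds change and the same ones share an atom; the members have at most 9 non-hydrogen atoms.

Start with the molecule on the left. What sits on N7? A methyl group, and N7 is joined by single bonds to two carbons, C1 and C3. What does C1 carry? Three nitrogens: N7, an amino group on a single bond, and N6 on a double bond. N6 has one hydrogen. C3 carries one hydrogen and a double bond to an unlabelled nitrogen, which has a hydrogen of its own. How many atoms lie between N6 and C3 along the chain? Two, C1 and N7.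

Which bonds change, then? C3-N6 forms and N7-C3 breaks in the same step. N7-C1 rises to a double bond, and C1-N6 drops to a single bond. At the saddle point the reacting atoms C1, N6, C3 and N7 form a ring of four atoms. What is new in the product? N6 now bears C3, with its hydrogen and a single bond to C1, and N7 bears the methyl group and a double bond to C1.

In this class one molecule passes through the saddle point; level, geometries and harmonic frequencies: B3LYP-D3(BJ)/def2-SVP, gas phase; both barriers count from the minimum at the reactant end of the path. To the electronic barrier is added the change in zero-point energy, the energy that a molecule's vibrations keep even at absolute zero. -2.8 kcal/mol: that is the correction of this step, whose barrier is 52.6 kcal/mol in electronic energy and 49.8 kcal/mol with zero-point energy. Counted over 76 of the class's steps, the correction has a median of -2.2 kcal/mol; the middle four fifths reach from -3.1 kcal/mol to -1.5 kcal/mol; the step told here lies inside that range. To estimate a further step of this class, take 2.2 kcal/mol off its electronic barrier and expect to be within 0.9 kcal/mol, as for at least four in five counted steps. On this step the rule predicts 50.4 kcal/mol, the calculation finds 49.8 kcal/mol, 0.6 kcal/mol away, inside the margin.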